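Begin with what the forecaster could see: the structures, the bonds that change, the level, the medium and the question put to it. What it could not see was any number of the calculation. Look at the step with its eyes: `C[c:8]1[n:6][n:4](-c2cccc(Br)c2)[c:1](=O)[o:9]1>>C[C:8]#[N+:6][N-:4]c1cccc(Br)c1.O=[C:1]=[O:9]`. The step drawn here, read from left to right, is a loss of carbon dioxide from a 1,3,4-oxadiazol-2(3H)-one to a nitrile imine.

What sits where? The reactant is a five-membered ring. C8 carries a methyl group, N4 carries a bromophenyl group and C1 carries an exocyclic oxygen. O9 joins C1 to C8, and N6 joins C8 to N4. Two ring bonds break, C8-O9 and N4-C1. On the right of the arrow, C8 and N6 are drawn with a triple bond, N6 bears a formal positive charge and N4 a formal negative one, and carbon dioxide stands apart.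

What would somebody reason from this drawing alone? The forecaster reasoned that N4-C1 was amide-like and would resist stretching because the nitrogen lone pair was delocalized into the carbonyl. It reasoned that C8-O9 was an ester-type single bond and that the developing triple bond at C8 would assist its stretching. The carbon-oxygen bond should therefore be stretched further at the transition state than the nitrogen-carbon bond. The forecaster judged that two strong bonds were breaking and that the delocalization of the heterocycle was being lost, and it expected both to weigh on the barrier. The transition state should sit midway between the ring and the separated fragments.

Now to the calculation. How high is the climb? Barriers are counted from the reactant at its lowest located minimum; unless something else is named they are given in free energy (harmonic, 1 M), in the gas phase, at ωB97M-V/def2-TZVP//B3LYP-D3(BJ)/def2-SVP. Start with the two ends of the step, where the calculation returns a reaction energy in free energy (harmonic, 1 M) between the separate, relaxed molecules of the two sides at ωB97M-V/def2-TZVP//B3LYP-D3(BJ)/def2-SVP in the gas phase that comes to 33.4 kcal/mol. And the saddle between them? Computed, the answer is a barrier of 53.5 kcal/mol in free energy (harmonic, 1 M) above the reactant at its lowest located minimum at ωB97M-V/def2-TZVP//B3LYP-D3(BJ)/def2-SVP in the gas phase. The blind forecast of 38.0 kcal/mol for the barrier in free energy (harmonic, 1 M) above the reactant at its lowest located minimum at ωB97M-V/def2-TZVP//B3LYP-D3(BJ)/def2-SVP in the gas phase lies 15.5 kcal/mol under the calculated value.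

What does the saddle point look like? The optimised structure has a single imaginary frequency of 357i cm-1, and the path runs in one stage. Watch the atoms move across it: C8-O9 makes up 63% of the stretching of the two breaking bonds in the imaginary mode, and N4-C1 makes up 37% of the stretching of the two breaking bonds in the imaginary mode.

Next, the two breaking bonds, one at a time. At the oxygen end you start with a C8-O9 distance of 1.36 Å at the reactant end of the path and arrive at a C8-O9 distance of 2.28 Å at the transition state. The forecast of 2.05 Å for C8-O9 is 0.23 Å shorter than the calculated value. At the nitrogen end the pair of readings is an N4-C1 distance of 1.38 Å at the reactant end of the path and an N4-C1 distance of 1.77 Å at the transition state. The forecast of 1.85 Å for N4-C1 is 0.08 Å longer than the calculated value and counts as a hit.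

What do the electrons say? The bond orders are of Wiberg's kind, in the IAO basis and the charges are IAO charges, at B3LYP-D3(BJ)/def2-SVP. Among the bonds that stay, the calculation assigns a bond order of 2.23 for C8-N6 at the transition state, a bond order of 1.61 for C1-O9 and a bond order of 1.24 for N6-N4. What happens to the charges? You can read -0.30 e on O9 at the reactant end of the path against -0.49 e on O9 at the transition state. Beside them stand -0.05 e on N4 at the reactant end of the path and -0.15 e on N4 at the transition state.

How far along is the step at its saddle point? The two breaking bonds carry a bond order of 0.15 for C8-O9 and a bond order of 0.52 for N4-C1. Measured from end to end, C8-O9 has covered 86% of the way to its product bond order, and N4-C1 has covered 54% of the way to its product bond order. On average the two breaking bonds stand at 70% of their change in bond order. The blind forecast that the transition state would be central does not hold: this is a late transition state.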